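What happens in this step, `c1coc(/[CH:2]=[CH:6]/[O:7][CH2:1][C:4]#[CH:3])c1>>c1coc([C@@H:2]([CH:3]=[C:4]=[CH2:1])[CH:6]=[O:7])c1`, how high is its barrier, and what does its transition state look like?

At first sight of the two structures, the forecaster pictured six atoms, C2, C6, O7, C1, C4 and C3, drawn into a cyclic array, with the alkyne relaxing into an allene.

As drawn, from left to right, this step is a propargyl Claisen-type [3,3]-sigmatropic rearrangement to an allene.

Let us read the drawing together, slowly. In the reactant, the five-membered furan ring sits on C2, and C2 is double-bonded to C6. C6 carries O7, O7 is joined to the methylene carbon C1, and C1 is joined to C4, which is triple-bonded to the terminal carbon C3. In the product, C2 still bears the furan ring but now also carries C3 and the aldehyde carbon C6. C2-C3 forms and O7-C1 breaks. C6-O7 rises to a double bond, C2-C6 drops to a single bond, C4-C3 drops to a double bond, and C1-C4 rises to a double bond, so C3, C4 and C1 make up the allene.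

Now follow the forecaster a little further. The forecaster reasoned that the furan ring could delocalize partial radical or anionic character at C2 in the transition state. The forecaster expected that help to ease the barrier relative to an unsubstituted propargyl vinyl ether. The forecaster thought the linear alkyne would have to bend on its way to the allene, and that this would favour long partial bonds. O7-C1 should be stretched past its equilibrium value without being severed, and C2-C3 should still be long. The forecaster judged that the new carbonyl would make the step exothermic, but not strongly enough to make the transition state early. It reasoned that the balance of bond breaking and bond making would place the transition state centrally. From all this the forecaster guessed one value for the barrier and one length for each of the two bonds.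

Now the climb itself: what follows is electronic energy with zero-point energy at ωB97M-V/def2-TZVP on geometries from B3LYP-D3(BJ)/def2-SVP in the gas phase wherever nothing else is named, with each barrier counted from the minimum at the reactant end of the path.

The barrier in electronic energy with zero-point energy above the minimum at the reactant end of the path in the gas phase, always with the saddle point and the minima on both sides as optimised at B3LYP-D3(BJ)/def2-SVP, comes to 24.8 kcal/mol at B3LYP-D3(BJ)/def2-SVP, 22.2 kcal/mol at B3LYP-D3(BJ)/6-31G(d), 30.2 kcal/mol at M06-2X/6-311+G(d,p), 31.3 kcal/mol at M06-2X/def2-TZVP and 30.0 kcal/mol at ωB97M-V/def2-TZVP.

The blind forecast of 28.5 kcal/mol for the barrier in electronic energy with zero-point energy above the minimum at the reactant end of the path at ωB97M-V/def2-TZVP//B3LYP-D3(BJ)/def2-SVP in the gas phase was 1.5 kcal/mol too low, which counts as a hit.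

Next, take the breaking bond, where the calculation has O7-C1 measuring 1.42 Å at the reactant end of the path and, in the saddle-point structure, O7-C1 measuring 1.89 Å at the transition state.

The forecast of 1.95 Å for O7-C1 was 0.06 Å too long, which counts as a hit.

The forming bond ends as C2-C3 measuring 1.52 Å at the product end of the path, and the optimised transition state shows C2-C3 measuring 2.29 Å at the transition state.

The forecast of 2.25 Å for C2-C3 was 0.04 Å too short, which counts as a hit.

For the progress of each bond, by bond order is meant the Wiberg bond order in the IAO basis, by charge the IAO charge, at B3LYP-D3(BJ)/def2-SVP.

The two bonds in question carry a C2-C3 bond order of 0.27 at the transition state and an O7-C1 bond order of 0.45. Around C6, the optimised structure has a C6-O7 bond order of 1.41 beside a C2-C6 bond order of 1.41. Toward the allene stand a C1-C4 bond order of 1.39 and a C4-C3 bond order of 2.47.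

On the scale from reactant to product, C2-C3 stands at 28% of its change in bond order, and O7-C1 stands at 53% of its change in bond order.

At the transition state, C2-C3 is less advanced than O7-C1.

The two forming and breaking bonds have made 40% of their change in bond order on average at the transition state.

Along the path the bonds change in one stage.

As for the place of this saddle point along the path, the blind forecast that the transition state would be central holds: the transition state is central.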